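The ring of atoms in which the bonds change has five members at the saddle point of `C[CH:4]=[N+:1]=[N-:7].CC[C:5]#[CH:3]>>CC[C:5]1=[CH:3][C@H:4](C)[N:1]=[N:7]1`: C4, N1, N7, C5 and C3. As drawn, from left to right, this step is a 1,3-dipolar cycloaddition of a diazo compound to an alkyne.

In `C[CH:4]=[N+:1]=[N-:7]` the carbon C4 carries a methyl group and is bonded to N1, which is bonded to the terminal nitrogen N7. In `[CH:3]#[C:5]CC` the terminal carbon C3 is triply bonded to C5, which carries an ethyl group. Two bonds form, C4-C3 and N7-C5. C4-N1 drops to a single bond, and C3-C5, drawn triple in the alkyne, is drawn double in the product. The product `CCC1=C[C@H](C)N=N1` is a five-membered ring with a nitrogen-nitrogen double bond.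

The saddle point and the minima on both sides were optimised at B3LYP-D3(BJ)/def2-SVP, and every other level in this discussion is a single point on those geometries. Two questions are open. How high is the barrier to this step, and how far does that number differ from level to level? And what reaction energy does each level assign to the step?

The level is B3LYP-D3(BJ)/def2-SVP in the gas phase, the energies are given in electronic energy and a barrier is counted from the separated molecules, unless something else is named.

Take at the outset the level that shares its basis set with the geometry's own level. With B3LYP-D3(BJ)/def2-SVP as the reference, PBE0-D3(BJ)/def2-SVP//B3LYP-D3(BJ)/def2-SVP moves the barrier, counted from the separated molecules, by no more than 0.7 kcal/mol, in electronic energy in the gas phase: the two values count as about the same. Two levels then share one functional and differ in basis set. With B3LYP-D3(BJ)/def2-SVP as the reference, M06-2X/6-31G(d)//B3LYP-D3(BJ)/def2-SVP gives a barrier, counted from the separated molecules, that is 1.7 kcal/mol higher, in electronic energy in the gas phase. The step to the triple-zeta basis set gives the second of the pair. With B3LYP-D3(BJ)/def2-SVP as the reference, M06-2X/def2-TZVP//B3LYP-D3(BJ)/def2-SVP gives a barrier, counted from the separated molecules, that is 4.7 kcal/mol higher, in electronic energy in the gas phase. A further functional completes the series. With B3LYP-D3(BJ)/def2-SVP as the reference, ωB97M-V/def2-TZVP//B3LYP-D3(BJ)/def2-SVP gives a barrier, counted from the separated molecules, that is 3.2 kcal/mol higher, in electronic energy in the gas phase.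

Now the barriers themselves, beginning from the reference. The geometry's own level yields a barrier of 11.6 kcal/mol in electronic energy above the separated molecules at B3LYP-D3(BJ)/def2-SVP in the gas phase. The level that shares its basis set yields a barrier of 10.9 kcal/mol in electronic energy above the separated molecules at PBE0-D3(BJ)/def2-SVP//B3LYP-D3(BJ)/def2-SVP in the gas phase. The pair on one functional carries a barrier of 13.3 kcal/mol in electronic energy above the separated molecules at M06-2X/6-31G(d)//B3LYP-D3(BJ)/def2-SVP in the gas phase and a barrier of 16.3 kcal/mol in electronic energy above the separated molecules at M06-2X/def2-TZVP//B3LYP-D3(BJ)/def2-SVP in the gas phase. The series ends with a barrier of 14.8 kcal/mol in electronic energy above the separated molecules at ωB97M-V/def2-TZVP//B3LYP-D3(BJ)/def2-SVP in the gas phase.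

The second question concerns the two ends of the step. The reference level assigns a reaction energy that comes to -56.5 kcal/mol in electronic energy between the separate, relaxed molecules of the two sides at B3LYP-D3(BJ)/def2-SVP in the gas phase. Its partner in basis set assigns a reaction energy that comes to -65.2 kcal/mol in electronic energy between the separate, relaxed molecules of the two sides at PBE0-D3(BJ)/def2-SVP//B3LYP-D3(BJ)/def2-SVP in the gas phase. The pair on one functional carries a reaction energy that comes to -62.3 kcal/mol in electronic energy between the separate, relaxed molecules of the two sides at M06-2X/6-31G(d)//B3LYP-D3(BJ)/def2-SVP in the gas phase and a reaction energy that comes to -54.7 kcal/mol in electronic energy between the separate, relaxed molecules of the two sides at M06-2X/def2-TZVP//B3LYP-D3(BJ)/def2-SVP in the gas phase. The last entry in the series is a reaction energy that comes to -59.4 kcal/mol in electronic energy between the separate, relaxed molecules of the two sides at ωB97M-V/def2-TZVP//B3LYP-D3(BJ)/def2-SVP in the gas phase.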